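`o1c(=O)cc(c2cc([c:5](c(/C(=N/Nc3cccc(c3)C)C)c21)[O-:2])/C(=N/Nc1cc(C)ccc1)C)C.[CH3:6][Cl:7]`

At the saddle point of this step, how much bond does the methyl carbon C6 hold to each of its two neighbours, O2 and Cl7, and how high does that structure stand?

The step as drawn is `o1c(=O)cc(c2cc([c:5](c(/C(=N/Nc3cccc(c3)C)C)c21)[O-:2])/C(=N/Nc1cc(C)ccc1)C)C.[CH3:6][Cl:7]>>c1c(oc2c(c1C)cc([c:5](c2/C(C)=N/Nc1cccc(C)c1)[O:2][CH3:6])/C(=N/Nc1cccc(c1)C)C)=O.[Cl-:7]`. The step is an SN2 attack on an alkyl halide by an aryloxide.

Begin with what the drawing shows. The substrate carries a formal negative charge on O2, and O2 sits on the ring carbon C5. That ring is fused to a second six-membered ring, which holds a carbonyl group. Both ring carbons next to C5 bear a side chain with a carbon-nitrogen double bond, and each side chain ends in a phenyl ring with a methyl group. No bond of either side chain is drawn as changing. In the chloromethane, C6 carries three hydrogens and Cl7. One bond forms, O2-C6, and one breaks, C6-Cl7, and Cl7 appears as chloride in the products.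

What has to be known, then? Two lengths give the reference: the drawn bonds measure a C6-Cl7 distance of 1.80 Å at the path's reactant end and an O2-C6 distance of 1.44 Å in the path's last minimum. Where does C6 stand between its two neighbours at the transition state? The optimised structure has 1.99 Å for O2-C6 and 2.25 Å for C6-Cl7 at the transition state.

Lengths alone leave open how much bonding there is. For that measure, note that GFN2-xTB gave both the charges and the Wiberg bond orders. The transition state carries a bond order of 0.37 for O2-C6 at the transition state beside a bond order of 0.50 for C6-Cl7. What of the bond from C5 to O2, drawn single on both sides? The calculation yields a bond order of 1.37 for C5-O2.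

Which partner supplies the electrons for the new bond? The substrate has given up charge at the saddle point, and the chloromethane has taken up charge at the transition state.

How high, then, is this saddle point? Both energies and geometries are those of the neural network potential OrbMol v2. Here, counting starts at the complex of both partners, with gas-phase electronic energy, where nothing else is named. The calculation gives the step a 20.5 kcal/mol barrier. The barrier comes from a single starting conformer. The potential was trained to match ωB97M-V with def2-TZVPD.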